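The forecaster thought first of a sigmatropic shift within one chain. I follow that thought before I look at anything computed. The starting ether is `Clc1ccc(/[CH:6]=[CH:1]/[CH2:4][O:7][CH:9]=[CH2:8])cc1`. The aldehyde at the other end is `Clc1ccc([C@H:6]([CH2:8][CH:9]=[O:7])[CH:1]=[CH2:4])cc1`. Reading the two drawings side by side, I see what must happen. C8-C6 forms. O7-C4 breaks. C9-O7 rises to a double bond, and C4-C1 rises to a double bond. C8-C9 drops to a single bond, and C1-C6 drops to a single bond. The para-chlorophenyl group stands on C6, and the chlorine sits at the other end of that ring.

Now the forecaster's reasoning, step by step. The forecaster pictured the six reacting atoms arranged as a chair. It reasoned that turning a vinyl ether into an aldehyde should release energy. The forecaster argued that the aryl group would give up its conjugation with the neighbouring double bond, and that this should add to the barrier. It thought that the same aryl group could steady partial radical or cationic character growing at C6. The chlorine was expected to change next to nothing. The forecaster assumed that folding the chain into the chair would carry an entropic cost, and that this cost should be counted in the free energy of activation. From these thoughts the forecaster inferred its value for the barrier.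

On geometry, the forecaster expected breaking to run somewhat ahead of forming. The new carbon-carbon contact should then still be long at the saddle point. The forecaster judged that the aryl group would do less than an alkyl group to tighten that contact. The carbon-oxygen bond was expected to be stretched but still recognisable. With both bonds thought to be about midway in their change, the forecaster concluded that the transition state would be central.

That is the forecast. I commit to it and move on to the calculation. I start with geometry. The reacting atoms form a ring of six atoms at the saddle point, a chair. I ask about the forming bond. The optimised saddle point has C8-C6 measuring 2.38 Å at the transition state. The forecast of 2.25 Å for C8-C6 came out 0.13 Å too short, which counts as a hit. For scale, the finished bond appears as C8-C6 measuring 1.54 Å at the product end of the path.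

Next the ether bond. It starts as O7-C4 measuring 1.42 Å at the reactant end of the path. At the top of the path I find O7-C4 measuring 2.00 Å at the transition state. On this second distance, the forecast of 1.92 Å for O7-C4 came out 0.08 Å too short, which counts as a hit.

Lengths are one measure. Bond orders are another. A convention is needed here: charges are IAO charges and bond orders are Wiberg bond orders in the IAO basis, at B3LYP-D3(BJ)/def2-SVP. I take the two bonds in turn. C8-C6 has made 30% of its change in bond order at the transition state. O7-C4 has made 60% of its change in bond order. I also want the mean of the pair: on average the two forming and breaking bonds stand at 45% of their change in bond order. Where on the path does that place the saddle point? The blind forecast that the transition state would be central holds: this is a central transition state.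

The four remaining bonds of the ring deserve a look. The computed structure shows C9-O7 with a bond order of 1.43 at the transition state and C4-C1 with a bond order of 1.45. Beside them stand C8-C9 with a bond order of 1.50 and C1-C6 with a bond order of 1.44.

Now energy. I fix the convention once: what follows is free energy (low modes after Grimme, 1 atm) at ωB97X-D/def2-SVP on geometries from B3LYP-D3(BJ)/def2-SVP in the gas phase wherever nothing else is named, with each barrier counted from the minimum at the reactant end of the path. I ask what the step yields overall. The calculation finds a reaction energy in free energy (low modes after Grimme, 1 atm) between the minima at the two ends of the path at ωB97X-D/def2-SVP//B3LYP-D3(BJ)/def2-SVP in the gas phase that comes to -14.8 kcal/mol.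

How high is the climb? I check one other functional before I settle. On the same geometry I get a 26.2 kcal/mol barrier in free energy (low modes after Grimme, 1 atm) above the minimum at the reactant end of the path at B3LYP-D3(BJ)/def2-SVP in the gas phase. The number that the forecast aimed at comes next. Here the saddle point stands for a 33.4 kcal/mol barrier in free energy (low modes after Grimme, 1 atm) above the minimum at the reactant end of the path at ωB97X-D/def2-SVP//B3LYP-D3(BJ)/def2-SVP in the gas phase. Set against that, the blind forecast of 28.0 kcal/mol for the barrier in free energy (low modes after Grimme, 1 atm) above the minimum at the reactant end of the path at ωB97X-D/def2-SVP//B3LYP-D3(BJ)/def2-SVP in the gas phase came out 5.4 kcal/mol too low.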